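Notes to self on the addition of `[CH2:9]=[CH:6][C:8](=[O:3])C(F)(F)F` to `[CH:4]1=[CH:2]CC1`, giving `FC(F)(F)[C:8]1=[CH:6][CH2:9][C@@H:2]2CC[C@@H:4]2[O:3]1`. Start with what sits where. In the enone, C8 is the carbonyl carbon: it carries the trifluoromethyl group, the oxygen O3 and the vinyl carbon C6, and C6 is joined to the terminal methylene carbon C9. So the chain O3, C8, C6, C9 is the four-atom component. In cyclobutene, C2 and C4 are the two alkene carbons, each also attached to a ring methylene group. With labels the whole step is `FC(F)(F)[C:8]([CH:6]=[CH2:9])=[O:3].C1C[CH:4]=[CH:2]1>>FC(F)(F)[C:8]1=[CH:6][CH2:9][C@@H:2]2CC[C@@H:4]2[O:3]1`.

The bookkeeping from the drawings: C9-C2 forms and O3-C4 forms. Inside the enone, C6-C8 rises to a double bond, C9-C6 drops to a single bond and C8-O3 drops to a single bond. In the alkene partner, C2-C4 drops to a single bond. The product has a six-membered ring containing oxygen, fused to the four-membered carbocycle. The reacting atoms form a ring of six atoms at the transition state, and the arrangement is endo.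

Now what one would guess with only the structures in hand. The forecaster reasoned that the trifluoromethyl group pulls electron density out of the enone and makes C9 the electrophilic end. It reasoned that the small-ring alkene should be a willing partner, so the barrier was expected to be of middling height. The forecaster argued that C9 should be attacked first and that the carbonyl oxygen would be the weaker bond former, so C9-C2 should change before O3-C4. The forecaster thought that no separate intermediate would appear in the gas phase, so both bonds should be made within one stage. The forecaster judged that the transition state would be central.

Conventions before any number: unless something else is named, an energy here is an electronic energy at B3LYP-D3(BJ)/def2-SVP in the gas phase, and a barrier is counted from the complex of the two partners. Also, bond orders are Wiberg bond orders in the IAO basis.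

Walking from the reactant end, the place to stop and look at the two forming bonds is the top of the profile: 41% into the stretch of the path in which the bonds change, the electronic energy at B3LYP-D3(BJ)/def2-SVP in the gas phase stands at 14.1 kcal/mol above the complex of the two partners; C9-C2 is 2.05 Å long (bond order 0.45), O3-C4 is 2.30 Å long (0.23). The climb itself comes out as a 14.1 kcal/mol barrier in electronic energy above the complex of the two partners at B3LYP-D3(BJ)/def2-SVP in the gas phase. Single points on the same geometries give an 18.8 kcal/mol barrier in electronic energy above the complex of the two partners at ωB97M-V/def2-TZVP//B3LYP-D3(BJ)/def2-SVP in the gas phase. On the height, the blind forecast of 19.0 kcal/mol for the barrier in electronic energy above the complex of the two partners at B3LYP-D3(BJ)/def2-SVP in the gas phase came out 4.9 kcal/mol too high. Where the saddle point sits is the next question. The blind forecast that the transition state would be central does not hold: judged by how far the bond changes have come, the transition state is early.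

Next thing to watch is the oxygen end, close to the product side of the path: 99% into the stretch of the path in which the bonds change, the electronic energy at B3LYP-D3(BJ)/def2-SVP in the gas phase stands at 25.9 kcal/mol below the complex of the two partners; C9-C2 is 1.54 Å long (bond order 0.98), O3-C4 is 1.59 Å long (0.85). As for the sequence of the two new bonds, the blind forecast that C9-C2 would change before O3-C4 along the path holds: along the path C9-C2 changes before O3-C4. The forecast that the path would run in one stage holds: the path has a single stage.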